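In `[CH2:8]=[S+:7][O-:1].O=C(c1ccco1)[CH:3]=[CH2:5]>>O=C(c1ccco1)[C@@H:3]1[O:1][S:7][CH2:8][CH2:5]1` the bonds to be made are C8-C5 and O1-C3. C8-S7 drops to a single bond, and C5-C3 drops to a single bond. As drawn, from left to right, this step is a 1,3-dipolar cycloaddition of a sulfine (a thiocarbonyl oxide) to an alkene. The sulfine is a chain of three atoms: C8, a methylene carbon, is doubly bonded to S7, which carries the formal positive charge, and S7 is singly bonded to O1, which carries the formal negative charge. In the other reactant, C5 is a methylene end doubly bonded to C3, and C3 bears a carbonyl group whose carbon also carries a furan ring, attached through the ring carbon next to the ring oxygen. The new bonds thereby link the two methylene carbons and tie the sulfine oxygen to the carbon that bears the carbonyl group. The product is a neutral five-membered ring of O1, S7, C8, C5 and C3, and it has one stereocentre as drawn, at C3, which holds one hydrogen and the carbonyl group. Barriers are heights above the separated molecules; the geometries are those optimised in the gas phase, and a solvent model enters by single-point energies on them; the level is B3LYP-D3(BJ)/def2-SVP throughout, and the kind of energy is electronic. In the gas phase this step's barrier is 3.3 kcal/mol; in a conductor-like polarizable continuum model of acetonitrile it is 5.3 kcal/mol, and the shift is +2.0 kcal/mol. Looking at all 492 counted steps of this class, this change of medium moves the barrier by +2.5 kcal/mol in the median; +1.2 kcal/mol to +3.6 kcal/mol covers eight of ten steps; this step, itself counted, lies within that span. When a further step of the class is taken up, add 2.5 kcal/mol to the value in the gas phase, and the result estimates that step's barrier in the conductor-like model of acetonitrile, in most cases within 1.3 kcal/mol, the farthest that the span runs from its median; what the margin covers is the shift's spread among the counted steps, not a model's error; the margin of this class is larger than half of its median shift (1.3 kcal/mol against 2.5 kcal/mol): in eight of ten counted steps the barrier shifts the same way, by +1.2 kcal/mol at one end and +3.6 kcal/mol at the other. Carried out on this step, the rule gives 3.3 kcal/mol plus 2.5 kcal/mol, that is 5.8 kcal/mol; in the conductor-like model of acetonitrile the calculation finds 5.3 kcal/mol, and that leaves 0.5 kcal/mol, inside the margin; the barrier in the gas phase, left as it is, lies 2.0 kcal/mol from the value computed in the conductor-like model of acetonitrile.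

How often such an estimate holds was counted on some computed cases of the class; for further cases it may hold less often.

A basis as small as def2-SVP describes oxidised sulfur poorly. B3LYP-D3(BJ)/def2-SVP puts this step's gas-phase barrier too low: on the same geometries ωB97M-V/def2-TZVP gives 14.8 kcal/mol.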